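The four-membered ring of `C[C:4]1=[C:5](C)[C@H:7]([Si](C)(C)C)[C:9]1=O` holds four carbons in sequence: C7, C5, C4 and C9. C7 carries the trimethylsilyl group and one hydrogen. C5 and C4 each carry a methyl group and are joined by the ring's double bond. C9 is the carbonyl carbon, bonded to C4 and to C7. So the silicon group stands directly on a reacting atom, and both methyl groups stand on reacting atoms too.

The reaction as drawn is `C[Si](C)(C)[C@H:7]1[C:5](C)=[C:4](C)[C:9]1=O>>C[Si](C)(C)/[CH:7]=[C:5](\C)[C:4](C)=[C:9]=O`. The step drawn here, read from left to right, is an electrocyclic ring opening of a cyclobutenone to a vinylketene. Reading the two sides against each other, C9-C7 breaks and the ring is gone. C9-C4 rises to a double bond, C5-C7 rises to a double bond, and C4-C5 drops to a single bond. C9 ends doubly bonded to both C4 and oxygen, while C7 ends as a vinyl carbon that still carries silicon and its hydrogen.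

The drawings fix which bonds change, but they give the path no height. How high is the saddle point between these two minima, and how far does that number differ from one level of theory to the next? The saddle point and the minima on both sides were optimised at B3LYP-D3(BJ)/def2-SVP in the gas phase, and every other level is a single point on those geometries. The discussion stays with these four levels and this one saddle point. The level is B3LYP-D3(BJ)/def2-SVP in the gas phase and the energies are given in electronic energy, unless something else is named; a barrier is counted from the reactant at its lowest located minimum.

Opening the series of single points, in electronic energy in the gas phase, the change from B3LYP-D3(BJ)/def2-SVP to M06-2X/6-31G(d)//B3LYP-D3(BJ)/def2-SVP raises the barrier, counted from the reactant at its lowest located minimum, by 4.1 kcal/mol. The second single point keeps the basis set of the optimisation and replaces the method. For that pairing, in electronic energy in the gas phase, the change from B3LYP-D3(BJ)/def2-SVP to ωB97X-D/def2-SVP//B3LYP-D3(BJ)/def2-SVP raises the barrier, counted from the reactant at its lowest located minimum, by 5.6 kcal/mol. The third keeps that method and changes the basis set. Here, in electronic energy in the gas phase, the change from B3LYP-D3(BJ)/def2-SVP to ωB97X-D/def2-TZVP//B3LYP-D3(BJ)/def2-SVP raises the barrier, counted from the reactant at its lowest located minimum, by 3.6 kcal/mol.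

The barriers themselves come in the same order, with the geometry's own level in front. In the calculation, level after level on the same structures (the saddle point and the minima on both sides, from B3LYP-D3(BJ)/def2-SVP), the barrier in electronic energy above the reactant at its lowest located minimum in the gas phase reads 27.5 kcal/mol at B3LYP-D3(BJ)/def2-SVP, 31.6 kcal/mol at M06-2X/6-31G(d), 33.1 kcal/mol at ωB97X-D/def2-SVP and 31.1 kcal/mol at ωB97X-D/def2-TZVP.

A last question concerns the two ends of the path: what separates the reactant from the product at each level? The optimisation's own level yields a reaction energy in electronic energy between the reactant and the product, each at its lowest located minimum at B3LYP-D3(BJ)/def2-SVP in the gas phase that comes to 3.9 kcal/mol. The first single point yields a reaction energy in electronic energy between the reactant and the product, each at its lowest located minimum at M06-2X/6-31G(d)//B3LYP-D3(BJ)/def2-SVP in the gas phase that comes to 5.3 kcal/mol. The second comes with a reaction energy in electronic energy between the reactant and the product, each at its lowest located minimum at ωB97X-D/def2-SVP//B3LYP-D3(BJ)/def2-SVP in the gas phase that comes to 9.3 kcal/mol. The third closes the series with a reaction energy in electronic energy between the reactant and the product, each at its lowest located minimum at ωB97X-D/def2-TZVP//B3LYP-D3(BJ)/def2-SVP in the gas phase that comes to 6.0 kcal/mol.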